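`CC(C)(C)c1cc[c:1]2c(c1)[c:4]([C:3](=[O:10])[O-:8])[n:6][o:2]2`

Question: how high is the barrier of this step, and how does the quoted number depend on the kind of energy and on the starting point of the count?

In the reactant, a carboxylate group stands on C4: its carbon C3 carries O10 and the formally negative O8. C4 is bonded to N6, and N6 is bonded to O2, which sits on the ring carbon C1. The reactant has a five-membered ring fused to a benzene ring, and a tert-butyl group stands on the benzene ring. As drawn, the reaction is `CC(C)(C)c1cc[c:1]2c(c1)[c:4]([C:3](=[O:10])[O-:8])[n:6][o:2]2>>CC(C)(C)c1cc[c:1]([O-:2])c([C:4]#[N:6])c1.[C:3](=[O:10])=[O:8]`. As drawn, from left to right, this step is a Kemp decarboxylation, in which a 1,2-benzisoxazole-3-carboxylate loses carbon dioxide in one step as the N-O bond breaks. Reading the two sides, C3-C4 breaks and N6-O2 breaks. C4-N6 rises to a triple bond, the cyano group of the product, and O8-C3 rises to a double bond in carbon dioxide. The negative charge of the product stands on O2.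

How high is the saddle point on the way there, and what happens to that number from one kind of energy to the next? Barriers are counted from the reactant at its lowest located minimum; unless something else is named they are given in electronic energy, in a conductor-like polarizable continuum model of acetonitrile, at ωB97M-V/def2-TZVP//B3LYP-D3(BJ)/ma-def2-SVP (with p functions on hydrogen); the geometries were optimised in that medium too. The calculation finds a 29.0 kcal/mol barrier in electronic energy above the reactant at its lowest located minimum at ωB97M-V/def2-TZVP//B3LYP-D3(BJ)/ma-def2-SVP (with p functions on hydrogen) in a conductor-like polarizable continuum model of acetonitrile.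

Zero-point energy is the vibrational energy that a molecule keeps even in its lowest state. With that term included, the step has a 26.0 kcal/mol barrier in electronic energy with zero-point energy above the reactant at its lowest located minimum at ωB97M-V/def2-TZVP//B3LYP-D3(BJ)/ma-def2-SVP (with p functions on hydrogen) in a conductor-like polarizable continuum model of acetonitrile. The enthalpy comes next, as a 26.5 kcal/mol barrier in enthalpy above the reactant at its lowest located minimum at ωB97M-V/def2-TZVP//B3LYP-D3(BJ)/ma-def2-SVP (with p functions on hydrogen) in a conductor-like polarizable continuum model of acetonitrile. For the free energy, the step shows a 25.5 kcal/mol barrier in free energy (harmonic, 1 atm) above the reactant at its lowest located minimum at ωB97M-V/def2-TZVP//B3LYP-D3(BJ)/ma-def2-SVP (with p functions on hydrogen) in a conductor-like polarizable continuum model of acetonitrile. Treating the low modes after Grimme gives a 25.6 kcal/mol barrier in free energy (low modes after Grimme, 1 atm) above the reactant at its lowest located minimum at ωB97M-V/def2-TZVP//B3LYP-D3(BJ)/ma-def2-SVP (with p functions on hydrogen) in a conductor-like polarizable continuum model of acetonitrile. What does the standard state do? That treatment with the other standard state gives a 25.6 kcal/mol barrier in free energy (low modes after Grimme, 1 M) above the reactant at its lowest located minimum at ωB97M-V/def2-TZVP//B3LYP-D3(BJ)/ma-def2-SVP (with p functions on hydrogen) in a conductor-like polarizable continuum model of acetonitrile.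

From where is the barrier counted? The path has a starting point of its own, and there the calculation places a 29.0 kcal/mol barrier in electronic energy above the minimum at the reactant end of the path at ωB97M-V/def2-TZVP//B3LYP-D3(BJ)/ma-def2-SVP (with p functions on hydrogen) in a conductor-like polarizable continuum model of acetonitrile.

Where does the step lead? It ends in `CC(C)(C)c1ccc([O-])c(C#N)c1` and `O=C=O`. The step has a reaction energy in electronic energy between the minima at the two ends of the path at B3LYP-D3(BJ)/ma-def2-SVP (with p functions on hydrogen) in a conductor-like polarizable continuum model of acetonitrile that comes to -23.7 kcal/mol. It also has a reaction energy in electronic energy between the minima at the two ends of the path at ωB97M-V/def2-TZVP//B3LYP-D3(BJ)/ma-def2-SVP (with p functions on hydrogen) in a conductor-like polarizable continuum model of acetonitrile that comes to -25.0 kcal/mol.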